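`[H]/[N:7]=[C:4](\O)[CH:1]=[C:8]=[NH:6]`

I start with the ring of atoms in which the bonds change. Going round it: N7, C4, C1, C8, N6. At the saddle point these reacting atoms form a ring of five atoms. I want to see where that comes from, so I read the reactant, `[H]/[N:7]=[C:4](\O)[CH:1]=[C:8]=[NH:6]`.

It is an open chain. N7 carries a hydrogen and is drawn with a double bond to C4. C4 also carries the hydroxyl group. C4 is joined to C1, which bears one hydrogen. C1 is drawn with a double bond to C8, and C8 with another double bond to N6. N6 carries a hydrogen and ends the chain. So the two ends of the chain are both nitrogen atoms.

Now the product, `O[c:4]1[nH:7][nH+:6][c-:8][cH:1]1`. Here N7 and N6 are neighbours. That settles the only bond that is made: N7-N6 forms, and the chain closes on itself. Nothing breaks. As drawn, N6 holds a positive formal charge and C8 a negative one, with no hydrogen on C8. The hydroxyl group stays on C4. The hydrogens stay where they were.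

One new bond between two nitrogen atoms, then, and a product drawn with separated charges. How high is the barrier for this closure? How much energy separates the two ends of the path? And how much does each answer move when the level changes?

I fix the convention before I touch an energy: the level is B3LYP-D3(BJ)/def2-SVP in the gas phase and the energies are given in electronic energy, unless something else is named; a barrier is counted from the minimum at the reactant end of the path.

At the geometry's own level the closure has a 43.6 kcal/mol barrier in electronic energy above the minimum at the reactant end of the path at B3LYP-D3(BJ)/def2-SVP in the gas phase. Between the open chain and the closed form I find a reaction energy of 34.8 kcal/mol in electronic energy between the minima at the two ends of the path at B3LYP-D3(BJ)/def2-SVP in the gas phase.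

I move on to the closest relative by name. The closure then has a 44.2 kcal/mol barrier in electronic energy above the minimum at the reactant end of the path at B3LYP/def2-SVP//B3LYP-D3(BJ)/def2-SVP in the gas phase. Put as a difference, at B3LYP-D3(BJ)/def2-SVP, in electronic energy, the D3(BJ) dispersion term moves the barrier, counted from the minimum at the reactant end of the path, by 0.6 kcal/mol, which counts as about the same. The two ends are then separated by a reaction energy of 35.4 kcal/mol in electronic energy between the minima at the two ends of the path at B3LYP/def2-SVP//B3LYP-D3(BJ)/def2-SVP in the gas phase.

Now the next level by name. It yields a 49.1 kcal/mol barrier in electronic energy above the minimum at the reactant end of the path at M06-2X/def2-TZVP//B3LYP-D3(BJ)/def2-SVP in the gas phase. Against the geometry's own level, going from B3LYP-D3(BJ)/def2-SVP to M06-2X/def2-TZVP//B3LYP-D3(BJ)/def2-SVP, in electronic energy in the gas phase, raises the barrier, counted from the minimum at the reactant end of the path, by 5.5 kcal/mol. For the two ends it comes to a reaction energy of 35.4 kcal/mol in electronic energy between the minima at the two ends of the path at M06-2X/def2-TZVP//B3LYP-D3(BJ)/def2-SVP in the gas phase.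

One level remains. With it the closure shows a 46.9 kcal/mol barrier in electronic energy above the minimum at the reactant end of the path at ωB97M-V/def2-TZVP//B3LYP-D3(BJ)/def2-SVP in the gas phase. The two ends stand apart by a reaction energy of 33.8 kcal/mol in electronic energy between the minima at the two ends of the path at ωB97M-V/def2-TZVP//B3LYP-D3(BJ)/def2-SVP in the gas phase. As for the shift, going from B3LYP-D3(BJ)/def2-SVP to ωB97M-V/def2-TZVP//B3LYP-D3(BJ)/def2-SVP, in electronic energy in the gas phase, raises the barrier, counted from the minimum at the reactant end of the path, by 3.3 kcal/mol.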